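Let us draw the two reactions side by side. The alkene is the same in both, `CO/[CH:6]=[CH:1]/C#N`, with a methoxy group on C6 and a cyano group on C1. Opposite it stands a furan ring, `Br[c:4]1[cH:7][cH:2]o[cH:5]1` in the bromo member and `N#C[c:4]1[cH:7][cH:2]o[cH:5]1` in the cyano member. C2 and C5 flank the ring oxygen, and these are the two carbons that reach across to the alkene: C5-C6 forms at one end and C2-C1 forms at the other. The reacting atoms make a ring of six atoms, endo in both members. Inside the furan, C4-C5 and C2-C7 drop to single bonds, while C7-C4 rises to a double bond; in the alkene, C6-C1 drops to a single bond. The one group we change sits on C4. That places it next to C5, an atom that gains a bond.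

From the structures one would expect bromine on C4 to change the ring's ability to give electrons very little. The forecaster reasoned that a cyano group on C4 would pull density away from C5 just where C5 would have to attack C6. The forecaster assumed that the alkene would be the accepting partner. It reasoned that the cyano group on the furan would lower the frontier orbital of the diene and widen the gap to the accepting orbital. The forecaster expected the bromo member to have the lower barrier, and it guessed a size for the gap between the two.

Our convention for energies: barriers are counted from the separated molecules; unless something else is named they are given in electronic energy, in the gas phase, at ωB97M-V/def2-TZVP//B3LYP-D3(BJ)/def2-SVP. The blind forecast that the bromo member would have the lower barrier holds: the barrier in electronic energy above the separated molecules at ωB97M-V/def2-TZVP//B3LYP-D3(BJ)/def2-SVP in the gas phase for the bromo member, 26.4 kcal/mol, is lower than that for the cyano member, 29.5 kcal/mol. As for the size, the blind forecast of 2.5 kcal/mol for the gap by which the bromo member would lie below the other, both barriers taken in electronic energy above the separated molecules at ωB97M-V/def2-TZVP//B3LYP-D3(BJ)/def2-SVP in the gas phase, came out 0.6 kcal/mol too small, which counts as a hit. In the calculation, the barrier in electronic energy above the separated molecules at ωB97M-V/def2-TZVP//B3LYP-D3(BJ)/def2-SVP in the gas phase of the cyano member lies 3.1 kcal/mol above that of the bromo member.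

Now we look inside each transition state. By bond order is meant the Wiberg bond order in the IAO basis, by charge the IAO charge, at B3LYP-D3(BJ)/def2-SVP. The group stands next to C5. The bond to ask about next is C5-C6, and then C2-C1. In the optimised structures, C5-C6 at the transition state of the bromo member, 1.92 Å, is shorter than C2-C1, 2.27 Å, and C5-C6 at the transition state of the cyano member, 1.91 Å, is shorter than C2-C1, 2.27 Å. Each member has its own statement of progress: C5-C6 is further along than C2-C1 at the transition state of the bromo member, and C5-C6 is further along than C2-C1 at the transition state of the cyano member. Setting the two members side by side, the two members are about the same in the C2-C1 distance, the C5-C6 distance, the charge on C2, the charge on C5, the charge on C1 and the charge on C6, all at the transition state. And where along the path do these saddle points sit? The transition state is central in both members.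

At the far end of the step stand `CO[C@H]1[C@H](C#N)[C@@H]2C=C(Br)[C@H]1O2` and `CO[C@H]1[C@H](C#N)[C@@H]2C=C(C#N)[C@H]1O2`, and the reaction energy in electronic energy between the separate, relaxed molecules of the two sides at ωB97M-V/def2-TZVP//B3LYP-D3(BJ)/def2-SVP in the gas phase for the cyano member, -6.8 kcal/mol, is higher than that for the bromo member, -10.0 kcal/mol. Let us put the two barriers on the board again, where the barrier in electronic energy above the separated molecules at B3LYP-D3(BJ)/def2-SVP in the gas phase for the cyano member, 25.6 kcal/mol, is higher than that for the bromo member, 22.9 kcal/mol.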